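The groups next to the metal come first, in the complex and in the ketone that meets it: `C[C:7]([C@@H]1[C@@H](c2ccccc2)OC=C[C@H]1[OH:8])=[O:2].[RuH:4]1<-2<-3<-4<-5<-6(<-[NH:1](CC[O:6]1)C)<-[cH]1[cH]6[cH]2[cH]3[cH]4[cH]51>>C[C@@H:7]([C@@H]1[C@@H](c2ccccc2)OC=C[C@H]1[OH:8])[OH:2].[Ru:4]<-1<-2<-3<-4<-56(<-[cH]7[cH]5[cH]4[cH]1[cH]3[cH]27)[O:6]CC[N:1]6C`. The ligands of Ru4 at the start include benzene and an amino alkoxide. The alkoxide oxygen O6 and the amine nitrogen N1 close a five-membered chelate ring on Ru4; N1 bears a methyl group and the proton H1, and Ru4 bears the hydride H4. In the ketone, C7 carries O2, a methyl group and a carbon of a dihydropyran ring, and the ring carbons on either side of that carbon bear a phenyl group and the hydroxyl group with H8. The drawing shows a transfer of two hydrogens, one from ruthenium and one from nitrogen, to a carbonyl group. In the drawing C7-H4 and O2-H1 form while Ru4-H4 and N1-H1 break. The coordinates and energies were computed with OrbMol v2 (a neural network potential). The two drawn molecules form a single complex at the start and at the end.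

The forecaster had the structures, the type of step, the method and a remark on the start, but no number. The forecaster judged benzene a firm, electron-rich cap that pushed density into the metal and made H4 strongly hydridic, and it reasoned that donation from the alkoxide arm O6 added to this reactivity. It expected the five-membered chelate to hold N1-H1 near the metal, leaving the carbonyl free to sit in a six-membered ring arrangement, with O2 taking H1 as C7 took H4. It predicted a concerted but uneven transfer, in which the hydride moved first and the proton followed late, with O2 already tightly bound to H1 in the transition state. It reasoned that the aliphatic ketone, with its methyl group and branched ring carbon at C7, was less electrophilic and more crowded than an aryl ketone, and that this raised the barrier slightly and moved the saddle point a little later; it was mistaken about the electrophilicity, as conjugation generally makes an aryl ketone the less electrophilic one. It gave the hydroxyl group little net effect, judging that any help from H8 to O2 or O6 was offset by stabilisation of the starting minimum. It took the reference minimum for a hydrogen-bonded encounter complex and therefore expected a modest barrier, with C7-H4 long but well advanced and Ru4-H4 stretched only a little from its resting value.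

OrbMol v2 was fitted to ωB97M-V/def2-TZVPD; a small network taught at this level on similar steps corrected its electronic energies. Zero-point energy is not part of the electronic energies, and a hydrogen moves in this step. The zero is the starting minimum, with gas-phase electronic energy. The step crosses a saddle point 15.7 kcal/mol above the start. The barrier is counted from a single conformer and arrangement of the partners, and a lower one may exist. The guess for the barrier, 9.0 kcal/mol, ended up 6.7 kcal/mol too low. The end lies at 0.2 kcal/mol against the start, which counts as level. The path runs through to the alcohol, and it is less sure that no ion pair, with the hydride alone moved, lies on the way behind a saddle point of its own. The hydride still bridges metal and carbon at the transition state, nearer to carbon, while the proton is on the move. The lengths at the moving hydrogens follow. C7-H4 is 1.22 Å at the saddle point; on C7-H4 in the transition state the forecaster named 1.60 Å, which is 0.38 Å too long. At the transition state Ru4-H4 is 1.88 Å; the guess of 1.73 Å for Ru4-H4 in the transition structure was 0.15 Å too short. At the transition state O2-H1 is 1.34 Å, and N1-H1 is 1.16 Å at the saddle point. O2-C7 reads 1.33 Å at the saddle point, and Ru4-N1 measures 2.09 Å in the transition state. The angle Ru4-H4-C7 is 153° at the saddle, and the angle N1-H1-O2 is 170° at the saddle point. H8···O6 is 1.7 Å in the reactant form, 1.9 Å at the saddle point and 1.9 Å in the product form. No bond lengths are given for the start and the end, as too few were checked.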